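The forecaster had the drawn structures of both ends, `C=C/[CH:4]=[CH:3]\[CH:9]=[CH:7]/[CH2:2]c1ccc(Cl)cc1` and `C=CC/C=C\C=C\c1ccc(Cl)cc1`, together with the list of bonds that change, the level and the medium. It had no number from the calculation: no energy, no distance, no bond order.

What do the drawings say? In the reactant, C2 carries H2, a second hydrogen and the chlorophenyl ring, and a chain runs from C2 through C7, C9 and C3 to C4, which bears a terminal vinyl group. H2-C2 breaks and H2-C4 forms. C2-C7 rises to a double bond, and so does C9-C3. C7-C9 drops to a single bond, and so does C3-C4. The ring starts on a saturated carbon and ends on a carbon of a double bond, while the vinyl group ends up on the saturated C4.

As drawn, from left to right, this step is a [1,5]-sigmatropic hydrogen shift.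

What would the step gain? The forecaster reasoned that the aryl ring would join the conjugated chain in the product. It argued that this gain should outweigh the vinyl group's loss of conjugation, so the step should release some energy.

How high should the barrier be? The forecaster thought the benzylic position would weaken the breaking bond. It expected part of the new conjugation to be felt at the saddle point, and that should ease the climb. Against that, the forecaster reasoned that a hydrogen shared by two carbons through two partial bonds would still demand a real climb. It expected the tight cyclic arrangement to add an entropic cost. The forecaster concluded with one figure for the barrier in free energy.

What should the saddle point look like? The forecaster pictured a nearly symmetric structure, with both partial bonds to H2 stretched. It reasoned that the energy released would leave H2-C2 somewhat shorter than H2-C4, and it judged that the difference should be small. It expected a central transition state.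

Now to the calculation, one question at a time. The level is ωB97M-V/def2-TZVP//B3LYP-D3(BJ)/def2-SVP in the gas phase and the energies are given in free energy (low modes after Grimme, 1 atm), unless something else is named; a barrier is counted from the reactant at its lowest located minimum.

How high is the barrier? The calculation assigns this step a barrier of 36.8 kcal/mol in free energy (low modes after Grimme, 1 atm) above the reactant at its lowest located minimum at ωB97M-V/def2-TZVP//B3LYP-D3(BJ)/def2-SVP in the gas phase. The blind forecast of 32.0 kcal/mol for the barrier in free energy (low modes after Grimme, 1 atm) above the reactant at its lowest located minimum at ωB97M-V/def2-TZVP//B3LYP-D3(BJ)/def2-SVP in the gas phase came out 4.8 kcal/mol too low.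

How long are the two partial bonds? The bond to be broken opens with an H2-C2 distance of 1.10 Å at the reactant end of the path. The saddle point shows an H2-C2 distance of 1.42 Å at the transition state. The forecast of 1.39 Å for H2-C2 came out 0.03 Å too short, which counts as a hit.

The bond that forms settles at an H2-C4 distance of 1.11 Å at the product end of the path. For the same bond the saddle point has an H2-C4 distance of 1.48 Å at the transition state. The forecast of 1.45 Å for H2-C4 came out 0.03 Å too short, which counts as a hit. H2-C2 at the transition state, 1.42 Å, is shorter than H2-C4, 1.48 Å.

Bond orders and charges come next. The bond orders are of Wiberg's kind, in the IAO basis and the charges are IAO charges, at B3LYP-D3(BJ)/def2-SVP.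

What holds the hydrogen at the saddle point? The optimised structure has a bond order of 0.47 for H2-C2 at the transition state, beside a bond order of 0.41 for H2-C4.

And the chain between the two ends of the shift? Around C7 the saddle point has a bond order of 1.34 for C2-C7 and a bond order of 1.43 for C7-C9. Around C3 it has a bond order of 1.49 for C9-C3 and a bond order of 1.31 for C3-C4.

Where does the charge sit on the three atoms of the shift? The hydrogen itself appears as H2 with a charge of 0.15 e at the reactant end of the path, then as H2 with a charge of 0.14 e at the transition state. The carbon it departs from appears as C2 with a charge of -0.24 e at the reactant end of the path, then as C2 with a charge of -0.20 e at the transition state. The carbon that receives it appears as C4 with a charge of -0.15 e at the reactant end of the path, then as C4 with a charge of -0.21 e at the transition state.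

How does the path run from one end to the other? Along the path the bonds change in one stage. Along the path H2-C2 and H2-C4 change together.

Where, then, does the saddle point stand between the two ends? H2-C2 stands at 50% of its change in bond order at the transition state, and H2-C4 stands at 45% of its change in bond order. On average the two forming and breaking bonds stand at 47% of their change in bond order. The blind forecast that the transition state would be central holds: the saddle point is central.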